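The bonds that have to be made and broken carry their atom labels in this reaction: `C[CH:2]=[CH2:9].C[CH2:8][CH:4](CO)[OH:6]>>OC[CH:4]=[O:6].C[CH:2]([CH3:9])[CH2:8]C`. The steps of its class are taken from two public data sets and computed anew: those in which the same pattern of bonds between the same elements forms, breaks and changes in order.

Two bonds have to be made, C9-H6 and C2-C8, and two have to be broken, H6-O6 and C8-C4. Two others change their order: C4-O6 rises to a double bond, and C2-C9 drops to a single bond.

One partner is propene, `[CH2:9]=[CH:2]C`. C2 is its inner alkene carbon and bears the methyl group and one hydrogen; C9 is the methylene end. The other partner, `C[CH2:8][CH:4]([OH:6])CO`, is a diol on a four-carbon chain. C4 carries one hydrogen, the hydroxyl oxygen O6, a hydroxymethyl group and C8. C8 is the methylene of an ethyl group, with two hydrogens and a methyl group beside its bond to C4. H6 is the hydrogen on O6. The hydroxyl group of the hydroxymethyl arm and the methyl group on C8 carry no labels, and none of their bonds change.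

At the saddle point the reacting atoms form a ring of six atoms: H6, O6, C4, C8, C2 and C9.

Two molecules leave the step. One is glycolaldehyde, `[O:6]=[CH:4]CO`: C4 is now an aldehyde carbon with O6 as its carbonyl oxygen, and it keeps its hydrogen and its hydroxymethyl group. The other is isopentane, `C[CH2:8][CH:2](C)[CH3:9]`: the new C2-C8 bond puts the ethyl group on C2, and C9, with the former H6 on it, is now a methyl group.

Barriers from the separated molecules, in electronic energy, in the gas phase, on geometries optimised at B3LYP-D3(BJ)/def2-SVP. The barrier of this step: 87.2 kcal/mol at B3LYP/def2-SVP; 78.2 kcal/mol at B3LYP-D3(BJ)/def2-SVP; the move, -9.0 kcal/mol. The class's own record, 68 steps computed alike: a median move of -6.6 kcal/mol, eight of ten from -8.1 kcal/mol to -5.6 kcal/mol: this step lies under the lower end of that span. A next step of this class computed alike: its barrier at B3LYP/def2-SVP plus the class's median, give or take 1.5 kcal/mol, is what to expect at B3LYP-D3(BJ)/def2-SVP: it held in eight of ten or more of these steps. This step's own sum, 80.6 kcal/mol, misses its barrier at B3LYP-D3(BJ)/def2-SVP by 2.4 kcal/mol: more than the allowance; taken as it is, the barrier at B3LYP/def2-SVP misses that at B3LYP-D3(BJ)/def2-SVP by 9.0 kcal/mol; this step is one of the 68 steps counted.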